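`[BH3-:3][NH3+:8].Cc1ccc(/[CH:1]=[N:4]/C)cc1`

The bonds H8-N4 and H3-C1 have to form, and the bonds H8-N8 and B3-H3 have to break, in the reaction `[BH3-:3][NH3+:8].Cc1ccc(/[CH:1]=[N:4]/C)cc1>>[BH2:3][NH2:8].Cc1ccc([CH2:1][NH:4]C)cc1`. The step drawn here, read from left to right, is a transfer of two hydrogens from an amine borane to an imine. The amine borane `[BH3-:3][NH3+:8]` has B3 joined to N8 by a single bond, with three hydrogens on each of the two atoms; as drawn, B3 bears a formal negative charge and N8 a formal positive one. The imine `C/[N:4]=[CH:1]/c1ccc(C)cc1` has a double bond between C1 and N4. C1 bears one hydrogen and a benzene ring that carries a methyl group para to it; N4 bears a methyl group of its own. H3 passes from B3 to C1, and H8 passes from N8 to N4, each of the two imine atoms taking one hydrogen. C1-N4 drops to a single bond. The amine `C[NH:4][CH2:1]c1ccc(C)cc1` has two hydrogens on C1 and one on N4. The other product, `[BH2:3][NH2:8]`, has two hydrogens on each of B3 and N8 and no formal charge. The structures are the gas-phase ones throughout, and a solvent model is laid on them in single-point calculations; the level is B3LYP-D3(BJ)/def2-SVP throughout, and the kind of energy is electronic; the zero of every barrier is the separated molecules. This step's barrier is 7.0 kcal/mol in the gas phase and 12.2 kcal/mol in a conductor-like polarizable continuum model of toluene: the change of medium shifts the barrier by +5.2 kcal/mol. Among the steps counted for the class, 117 in all, this change of medium moves the barrier by +5.2 kcal/mol in the median; +3.7 kcal/mol to +6.1 kcal/mol covers eight of ten steps; this step belongs to those counted and lies within that span. Turning to a further step of this class, the estimate of the barrier in the conductor-like model of toluene is the value in the gas phase plus 5.2 kcal/mol; the margin that goes with the estimate is 1.5 kcal/mol (so far does the span reach from its median); such a margin leaves the continuum model's own error aside. Put to this step, the rule gives 7.0 kcal/mol plus 5.2 kcal/mol, or 12.2 kcal/mol: to the tenth the barrier computed in the conductor-like model of toluene; without the 5.2 kcal/mol of the rule the gap is 5.2 kcal/mol. On the same geometries the more reliable ωB97M-V/def2-TZVP gives this step a gas-phase barrier of 14.0 kcal/mol.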